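In `C[C:3](=O)[NH:7]/[CH:8]=[N:9]\O>>[H]/[N:7]=[CH:8]/[N:9](O)[C:3](C)=O`, C3-N9 has to be made and N7-C3 has to be broken. In this step, as in every member of its class, a carbon-nitrogen bond forms, a carbon-nitrogen bond breaks, a carbon-nitrogen single bond becomes a double bond and a carbon-nitrogen double bond becomes a single bond; the members are steps that start from one molecule, all from a public data set and recomputed here. For the class it counts which bonds change and which of them share an atom, nothing else in the molecule; no member has more than 9 non-hydrogen atoms.

What does the reactant carry at these atoms? C3 is the carbonyl carbon of an acetyl group, with a methyl group and its oxygen, and it is bonded to N7. N7 bears one hydrogen and links the acetyl group to C8. C8 bears one hydrogen and a double bond to N9. N9 bears a hydroxyl group, drawn on the same side of that double bond as N7.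

Where does the acetyl group stand at each end of the step? It is bonded to N7 in the reactant and to N9 in the product, and the carbon-nitrogen chain between these two atoms changes its bonds in the same step.

Which bonds of that chain change? N7-C8 rises to a double bond and C8-N9 drops to a single bond.

What ring do the reacting atoms make? At the saddle point, C3, N7, C8 and N9 form a ring of four atoms.

What is new in the product? N9 now bears the acetyl group beside its hydroxyl group, and N7 is a terminal nitrogen with one hydrogen, double-bonded to C8.

Measured from the minimum at the reactant end of the path, the two barriers share one level, B3LYP-D3(BJ)/def2-SVP, which also gave geometries and harmonic frequencies; the gas counts as ideal, 1 atm, 298.15 K; in this class one molecule passes through the saddle point. Three terms lead from the electronic barrier to the free energy of activation: zero-point energy, thermal enthalpy, and minus the temperature times the entropy, each as a change. -1.7 kcal/mol: that is the correction of this step, whose barrier is 64.6 kcal/mol in electronic energy and 62.9 kcal/mol in free energy.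

76 of this class's steps give a median correction of -1.8 kcal/mol; their middle four fifths span -3.2 kcal/mol to -0.7 kcal/mol; the step told here lies inside that range. An estimate for a further step of the class: its electronic barrier with 1.8 kcal/mol taken off, give or take 1.4 kcal/mol; at least four counted steps in five bear that out. The rule's answer for this step is 62.8 kcal/mol, the calculated barrier 62.9 kcal/mol; they part by 0.1 kcal/mol: inside the margin.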